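The forecaster of this case could see the structures, the bonds that change, the level and the medium, and it could see no number of the calculation. Drawn out, the step is `[F:2][C:1][F:4].CC[C:5]#[C:9]CC>>CC[C:5]1=[C:9](CC)[C@@:1]1([F:2])[F:4]`. As drawn, from left to right, this step is an addition of a singlet carbene to an alkyne (a cyclopropene forms). Partner A is `[F:2][C:1][F:4]`, which bears C1, F2 and F4, and partner B is `CC[C:5]#[C:9]CC`, which bears C5 and C9. Two bonds must form, C1-C5 and C1-C9, and they close a three-membered ring on C5 and C9, each of which carries an ethyl group. C1 keeps both fluorines.

The forecaster reasoned that the two fluorines would donate strongly into the empty orbital on C1 and make partner A a tame electrophile. It thought that partner A would need a nucleophilic pi bond. The two ethyl groups should raise the energy of the pi system and help. The forecaster judged that an alkyne pi bond would be less nucleophilic than that of a comparable alkene, and that closing this ring would cost more as well. The forecaster concluded that the barrier would stand somewhat above the one for a comparable alkene. The forecaster reasoned that the addition would be strongly exothermic because two new bonds would form at the expense of one pi bond, so the transition state should be early. The forecaster expected a non-least-motion approach, with one forming bond appreciably shorter than the other even on a symmetric alkyne. It expected C1-C5 to be the shorter one and both forming bonds to be still long.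

Energies come next, and barriers are counted from the separated molecules; unless something else is named they are given in electronic energy, in the gas phase, at ωB97X-D/def2-SVP//B3LYP-D3(BJ)/def2-SVP. The path has a single stage. On the geometries optimised at B3LYP-D3(BJ)/def2-SVP, the saddle point's and those of the minima on both sides, the barrier in electronic energy above the separated molecules in the gas phase comes to 4.5 kcal/mol at M06-2X/def2-TZVP, 4.6 kcal/mol at ωB97X-D/6-311+G(d,p) and 4.1 kcal/mol at ωB97X-D/def2-SVP. The blind forecast of 12.0 kcal/mol for the barrier in electronic energy above the separated molecules at ωB97X-D/def2-SVP//B3LYP-D3(BJ)/def2-SVP in the gas phase lies 7.9 kcal/mol over the calculated value. Across the whole step the calculation gives a reaction energy in electronic energy between the separate, relaxed molecules of the two sides at ωB97X-D/def2-SVP//B3LYP-D3(BJ)/def2-SVP in the gas phase that comes to -61.0 kcal/mol.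

On the cost of reshaping the two molecules, the electronic distortion energy of partner A at B3LYP-D3(BJ)/def2-SVP in the gas phase, 1.2 kcal/mol, is smaller than that of partner B, 6.4 kcal/mol. The saddle point also carries an electronic interaction energy of -7.9 kcal/mol between the two distorted partners at the transition state at B3LYP-D3(BJ)/def2-SVP in the gas phase. For the frontier orbitals, the gap from the HOMO of partner A to the LUMO of partner B at B3LYP-D3(BJ)/def2-SVP, 9.3 eV, is larger than the gap from the HOMO of partner B to the LUMO of partner A at B3LYP-D3(BJ)/def2-SVP, 4.4 eV.

The geometry comes with a yardstick: the path ends with C1-C5 measuring 1.45 Å at the product end of the path and C1-C9 measuring 1.45 Å. The optimised saddle point has C1-C5 measuring 1.97 Å at the transition state. The forecast of 2.25 Å for C1-C5 is 0.28 Å longer than the calculated value. The other forming bond appears as C1-C9 measuring 2.46 Å. The forecast of 2.55 Å for C1-C9 is 0.09 Å longer than the calculated value and counts as a hit.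

The electronic structure of that point remains. Here by bond order is meant the Wiberg bond order in the IAO basis, by charge the IAO charge, at B3LYP-D3(BJ)/def2-SVP. Across the two molecules, partner B has given up 0.17 e of charge at the transition state, and partner A has taken up 0.17 e of charge at the transition state. The saddle point has C1-C5 with a bond order of 0.40 at the transition state and C1-C9 with a bond order of 0.31, beside C5-C9 with a bond order of 2.40. How far have the forming bonds come? On average the two forming bonds stand at 33% of their change in bond order. The blind forecast that the transition state would be early holds: the transition state is early. On the same geometries the more reliable ωB97M-V/def2-TZVP gives this step a reaction energy of -51.8 kcal/mol.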